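`O=C(c1cccc([C:8]#[N+:4][S-:2])c1)C(F)(F)F.C[CH:6]=[CH2:9]>>C[C@@H:6]1[C:8](c2cccc(C(=O)C(F)(F)F)c2)=[N:4][S:2][CH2:9]1`

`O=C(c1cccc([C:8]#[N+:4][S-:2])c1)C(F)(F)F.CO[CH:6]=[CH2:9]>>CO[C@H:6]1[C:8](c2cccc(C(=O)C(F)(F)F)c2)=[N:4][S:2][CH2:9]1`

The two reactions drawn here belong to one class: read from left to right, each is a 1,3-dipolar cycloaddition of a nitrile sulfide to an alkene.

What stays the same in both reactions is the nitrile sulfide. It is a benzene ring carrying two groups meta to each other. One is the reacting chain of C8, N4 and S2, attached to the ring through C8, with a positive charge drawn on N4 and a negative charge on S2. The other is a trifluoroacetyl group, drawn unchanged on both sides of the arrow. Each partner is a terminal alkene with a C6-C9 double bond, where C9 is a bare methylene end and C6 carries one hydrogen and one substituent. That substituent is the one group that changes: the alkene is propene in the methyl member and methyl vinyl ether in the methoxy member, whose methoxy group is bonded through its oxygen. In both members the group sits directly on C6, an atom that gains a bond.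

The bond changes are the same in both members. C8-C6 forms and S2-C9 forms, in the same step, and no bond breaks. C6-C9 drops to a single bond, and C8-N4, drawn triple on the left, is drawn double on the right. Each product is a five-membered ring of S2, N4, C8, C6 and C9, with sulfur bonded to nitrogen. C8 keeps the aryl ring, C6 keeps the methyl or methoxy group, and C9 is a ring methylene bonded to S2.

No structure is optimised anew for the other kind of energy: geometries and harmonic frequencies are those of B3LYP-D3(BJ)/def2-SVP; the level B3LYP-D3(BJ)/def2-SVP and the gas phase hold for every barrier here; gaps of 1.0 kcal/mol or less are left uncalled; the zero of both barriers is the separated molecules; the zero-point-corrected energy is the electronic energy plus the zero-point energy of the harmonic vibrations.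

The barriers in electronic energy are 4.8 kcal/mol for the methyl member and 6.3 kcal/mol for the methoxy member: the two lie 1.5 kcal/mol apart, and the methyl member has the lower barrier.

The methyl member's barrier stands at 5.9 kcal/mol and the methoxy member's at 7.0 kcal/mol in the zero-point-corrected energy; between the two lies a gap of 1.1 kcal/mol, the methyl member being the lower.

Between electronic energy and the zero-point-corrected energy the two barriers move by +1.1 kcal/mol (the methyl member) and +0.7 kcal/mol (the methoxy member); the gap between the two, counted as the methoxy member's barrier less the methyl member's, changes from +1.5 kcal/mol to +1.1 kcal/mol, by 0.4 kcal/mol.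

Across 522 counted pairs of 364 reactions in this class, the median size of a barrier's move is 1.1 kcal/mol, that of a gap's move 0.1 kcal/mol; 0.3 kcal/mol or less holds for eight of ten gaps; among the 284 pairs with a called gap in electronic energy the order is the same in the zero-point-corrected energy for 270, the other way round for none and too close to call for 14; this pair is among those counted.

Turning to a further pair of the class, the gap in electronic energy stands for the gap in the zero-point-corrected energy, give or take 0.3 kcal/mol in eight cases of ten; a barrier by itself moves by 1.1 kcal/mol in the median, at least twice as far as a gap (0.1 kcal/mol); these numbers are on the change of the kind of energy alone, not on how true the harmonic treatment is.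

For this pair the gap's move is 0.4 kcal/mol: beyond the 0.3 kcal/mol of eight in ten; the methyl member has the lower barrier in electronic energy and in the zero-point-corrected energy alike: the order holds.

How often such an estimate holds was counted on some computed cases of the class; for further cases it may hold less often.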